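In `c1oc2ccc(cc2c(c1/C=N/c1cc([N+](=O)[O-])c[c:8]c1OC[CH:4]=[CH2:6])=O)C>>C(=N\c1cc(c[c:8]2[C@H:4]([CH2:6])COc21)[N+](=O)[O-])/c1c(c2c(ccc(c2)C)oc1)=O` one bond has to be made, C4-C8, and no bond is drawn as broken. This is a five-membered ring closure by an aryl radical on an allyl group. In the reactant, C8 is the benzene ring carbon that carries the unpaired electron, and it stands next to the ring carbon bearing the ether oxygen. That oxygen is joined through a methylene group to C4, the inner carbon of the alkene, which bears one hydrogen; C6 is the terminal methylene carbon. In the same step C6-C4 falls to a single bond, and in the product the unpaired electron sits on C6. The imine nitrogen stands on the other neighbour of the oxygen-bearing carbon, and the nitro group stands on a ring carbon two bonds from C8. How close do C4 and C8 come at the saddle point, and what length does C6-C4 take there? The computed saddle point has C4-C8 measuring 2.33 Å in the transition structure, set beside a C4-C8 separation of 1.52 Å in the path's last minimum. For the alkene bond, the calculation gives a C6-C4 distance of 1.32 Å at the reactant end of the path, C6-C4 at 1.34 Å at the saddle and C6-C4 at 1.48 Å at the product end. How high is the barrier to this closure, and where does the product lie? Now the energies: gas-phase free energy (low modes treated after Grimme, 1 atm and 298 K) is meant, measured from the path's first minimum. A neural network potential named OrbMol v2 gave both energies and geometries. The computation shows a barrier of 2.5 kcal/mol. The closure of the ring comes with a reaction energy that comes to -33.9 kcal/mol between the minima at either end. The path was traced from a single starting conformer. The potential stands in for ωB97M-V in def2-TZVPD.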